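Start with what the drawing alone settles. In `C[CH-:9][NH+:3]=[CH2:4]` the carbon C9 carries a methyl group and a formal negative charge, N3 carries a hydrogen and a formal positive charge, and C4 is an unsubstituted methylene end. In `C[C@@H:2]1O[CH2:6]1` a ring of three atoms holds one oxygen and two carbons. C2 bears a methyl group, C6 is a methylene, and both are bonded to the ring oxygen. The product `C[CH:9]1[NH:3][CH2:4][CH2:6]O[CH:2]1C` is a saturated ring of six atoms that contains N3 and the oxygen.

Which bonds have to change to get from one side to the other? C2-C9 forms and C6-C4 forms, each joining a carbon of one partner to a carbon of the other. C2-C6 breaks. That is the carbon-carbon bond of the small ring, and both carbon-oxygen bonds stay as drawn. The oxygen therefore ends up bridging C2 and C6 in the product ring. The reacting atoms C9, N3, C4, C6 and C2 make up a ring of five atoms at the transition state.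

A drawing says nothing on heights or on timing, and a sceptic wants both. How high is the barrier? Where on the path does the transition state lie? Does anything separate the breaking of C2-C6 from the closing of C6-C4? And does the path stop anywhere between the two ends?

Two conventions have to be fixed, or the numbers mean nothing. On energies: energies are given in electronic energy at B3LYP-D3(BJ)/def2-SVP in the gas phase, unless something else is named, and a barrier is counted from the complex of the two partners. On bonding: the bond orders are of Wiberg's kind, in the IAO basis.

The place to look now is the reactant end, at the two contacts between the partners and at the ring bond between the two epoxide carbons. In the calculation, at 2% of the stretch of the path in which the bonds change the electronic energy at B3LYP-D3(BJ)/def2-SVP in the gas phase is 23.9 kcal/mol above the complex of the two partners, with C2-C9 at 2.61 Å (bond order 0.04), C6-C4 at 2.40 Å (0.08), C2-C6 at 1.53 Å (0.95).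

What has to be known next is where the top of the profile stands. On that, the transition state lies at 32% of the stretch of the path in which the bonds change. Measured against the bonds themselves, judged by how far the bond changes have come, the transition state is early. The top of the path corresponds to a barrier of 44.4 kcal/mol in electronic energy above the complex of the two partners at B3LYP-D3(BJ)/def2-SVP in the gas phase. How much does that height depend on the method? A second treatment on the same geometries yields a barrier of 47.1 kcal/mol in electronic energy above the complex of the two partners at ωB97M-V/def2-TZVP//B3LYP-D3(BJ)/def2-SVP in the gas phase.

Now the question of timing at the methylene carbon C6, which gives up one carbon neighbour and takes on another. The computed bond orders say that C6-C4 and C2-C6 are about equally far along at the transition state. The midpoints of the three changes can be located as well: C6-C4 is half changed at 36% of the stretch of the path in which the bonds change, C2-C6 is half changed at 36% of that stretch, and C2-C9 is half changed at 43% of that stretch.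

Is there a resting place anywhere between the two ends? According to the computed profile, the path runs in one stage.

What remains is the product side of the summit. The things to inspect there are the distance between the two former ring carbons, the two contacts that close the six-membered ring, and the energy relative to the start. Here at 75% of the stretch of the path in which the bonds change the electronic energy at B3LYP-D3(BJ)/def2-SVP in the gas phase is 0.3 kcal/mol above the complex of the two partners, with C2-C9 at 2.20 Å (bond order 0.73), C6-C4 at 1.79 Å (0.90), C2-C6 at 2.19 Å (0.05).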